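On the reacting atoms of `C/[N:7]=[CH:5]/N.N[NH:8][CH:9]=O>>C[N:7]([C@H:5](N)[CH:9]=O)[NH:8]N` sit an amino group and a hydrogen at C5, a methyl group at N7, an amino group and a hydrogen at N8, and a hydrogen and a doubly bonded oxygen at C9. Sorted by what happens to the bonds, this step stands with steps that start from two molecules, from a public data set, recomputed alike, in which likewise a carbon-carbon bond forms, a nitrogen-nitrogen bond forms, a carbon-nitrogen bond breaks and a carbon-nitrogen double bond becomes a single bond. In the steps of one class the same bonds change and the same ones share an atom; the members have at most 10 non-hydrogen atoms.

What are the two molecules? One is an amidine, with C5 joined to its amino group by a single bond and to N7 by a double bond. The other is a formyl hydrazine: C9 is the formyl carbon, and N8 links it to the terminal amino group.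

Which bonds change? N8-C9 breaks, which parts the formyl group from the hydrazine nitrogen. C5-C9 forms and N7-N8 forms in the same step, and C5-N7 drops to a single bond. At the saddle point the reacting atoms C5, N7, N8 and C9 form a ring of four atoms.

What is new in the product? C5 is a stereocentre that bears the formyl group, its amino group and a hydrogen. N7 bears the methyl group and heads a chain of three nitrogen atoms.

Electronic energies in the gas phase, barriers from the separated molecules; both levels on geometries from B3LYP-D3(BJ)/def2-SVP. The barrier of this step: 89.8 kcal/mol at M06-2X/def2-TZVP; 88.0 kcal/mol at ωB97M-V/def2-TZVP; the move, -1.8 kcal/mol. That move has a median of -1.7 kcal/mol in its class (44 steps computed alike) and runs from -2.5 kcal/mol to -0.9 kcal/mol in eight of ten: this step lies inside that span. For a next step of this class computed alike, add the class's median to its barrier at M06-2X/def2-TZVP and allow 0.8 kcal/mol either way for the barrier at ωB97M-V/def2-TZVP: the sum lay that near in eight of ten or more of the steps counted. Taken as it is, this step's barrier at M06-2X/def2-TZVP misses the one at ωB97M-V/def2-TZVP by 1.8 kcal/mol; the sum with the median, 88.1 kcal/mol, is 0.1 kcal/mol off, within the allowance. This step is itself among the 44 steps counted.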